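How high is the barrier of the step `CS[C:7](=[S:8])[O:3][C:1]1(C(F)F)CC[CH2:2]1>>CS[C:7]([SH:8])=[O:3].FC(F)[C:1]1=[CH:2]CC1`, and what does its transition state look like? The forecaster could see only the structures, the bonds that change, the level, the medium and what was asked; it could see no number of the calculation. As drawn, from left to right, this step is a Chugaev elimination.

The drawing can be read as follows. C1 belongs to a four-membered ring and carries the difluoromethyl group and O3. C2, the ring neighbour of C1, carries H2. O3 is joined to C7, which is doubly bonded to S8 and also carries a sulfur with a methyl group on it. H2-S8 forms, while H2-C2 and C1-O3 break. C7-S8 drops to a single bond, and both O3-C7 and C2-C1 rise to double bonds.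

The forecaster pictured S8 taking H2 from C2 with C1-O3 dissolving in the same movement, through a ring of six atoms. It reasoned that a tertiary centre at C1 should let the carbon-oxygen bond loosen readily. The forecaster thought that the difluoromethyl group on C1 would oppose positive charge there and push the barrier up. It reasoned that a double bond forming inside the four-membered ring would raise the barrier further. The forecaster judged that hydrogen transfer to a soft, weakly basic sulfur would be demanding in itself. The forecaster inferred its barrier from the balance of the tertiary centre against the difluoromethyl group and the forming ring double bond. It expected the carbon-oxygen bond to be strongly stretched at the transition state. It expected the carbon-hydrogen bond to be moderately lengthened, since the hydrogen transfer should lag behind the departure of the oxygen. The transition state as a whole was expected to be central.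

The height of the climb comes first. The setting, unless another is named: electronic energy, ωB97X-D/def2-SVP//B3LYP-D3(BJ)/def2-SVP, the gas phase, with a barrier measured from the minimum at the reactant end of the path. In the calculation, one set of structures, the saddle point and the minima on both sides as optimised at B3LYP-D3(BJ)/def2-SVP, gives a barrier in electronic energy above the minimum at the reactant end of the path in the gas phase of 34.7 kcal/mol at B3LYP-D3(BJ)/def2-SVP, 34.8 kcal/mol at B3LYP-D3(BJ)/6-31G(d), 37.0 kcal/mol at PBE0-D3(BJ)/def2-SVP, 35.4 kcal/mol at PBE0-D3(BJ)/def2-TZVP and 40.7 kcal/mol at ωB97X-D/def2-SVP. The blind forecast of 38.0 kcal/mol for the barrier in electronic energy above the minimum at the reactant end of the path at ωB97X-D/def2-SVP//B3LYP-D3(BJ)/def2-SVP in the gas phase turned out 2.7 kcal/mol too low. Between the two ends of the path stands a reaction energy of 11.0 kcal/mol in electronic energy between the minima at the two ends of the path at ωB97X-D/def2-SVP//B3LYP-D3(BJ)/def2-SVP in the gas phase.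

Next comes the geometry of the saddle point. The carbon-hydrogen bond starts from an H2-C2 distance of 1.09 Å at the reactant end of the path and arrives at an H2-C2 distance of 1.25 Å at the transition state. The forecast of 1.35 Å for H2-C2 turned out 0.10 Å too long, which counts as a hit. The optimised structures give the carbon-oxygen bond a C1-O3 distance of 1.44 Å at the reactant end of the path and then a C1-O3 distance of 2.14 Å at the transition state. The forecast of 2.05 Å for C1-O3 turned out 0.09 Å too short, which counts as a hit. The new bond to sulfur shows an H2-S8 distance of 1.78 Å on its way to an H2-S8 distance of 1.35 Å at the product end of the path.

How far has each bond come at the saddle point? Here charges are IAO charges and bond orders are Wiberg bond orders in the IAO basis, at B3LYP-D3(BJ)/def2-SVP. The bond order of C1-O3 at the transition state, 0.24, is smaller than that of H2-C2, 0.57. The remaining bonds of the ring carry a bond order of 0.34 for H2-S8 at the transition state, a bond order of 1.53 for O3-C7 and a bond order of 1.26 for C7-S8. On O3 the charges run from a charge of -0.30 e on O3 at the reactant end of the path to a charge of -0.45 e on O3 at the transition state. In terms of progress, C1-O3 stands at 73% of its change in bond order, while H2-C2 stands at 39% of its change in bond order and H2-S8 stands at 34% of its change in bond order. The three forming and breaking bonds have made 49% of their change in bond order on average, with a synchronicity of 0.75 at the transition state. The blind forecast that the transition state would be central holds: the saddle point is central.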